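`O=c1o[cH:6][c:4](C(F)(F)F)[cH:1][cH:7]1.CC(C)(C)[C:5]#[CH:9]>>CC(C)(C)[C:5]1=[CH:9][C@H:6]2OC(=O)[C@@H:7]1[CH:1]=[C:4]2C(F)(F)F`

`O=c1o[cH:6][c:4](C(F)(F)F)[cH:1][cH:7]1.O=[N+]([O-])c1ccc([C:5]#[CH:9])cc1>>O=C1O[C@H:6]2[C:4](C(F)(F)F)=[CH:1][C@@H:7]1[C:5](c1ccc([N+](=O)[O-])cc1)=[CH:9]2`

Each of the two reactions drawn here, read from left to right, is a Diels-Alder reaction of a 2-pyrone with an alkyne.

One thing differs between the two drawings: the group on C5 of the alkyne. In the tert-butyl member, C5 carries a tert-butyl group. In the 4-nitrophenyl member, it carries a benzene ring with a nitro group para to the alkyne. The other alkyne carbon, C9, carries a hydrogen in both members. The partner is the same pyrone in both, a six-membered ring that holds one oxygen and one carbonyl carbon. Going round from the ring oxygen, the atoms are C6, C4, C1, C7 and then the carbonyl carbon. A trifluoromethyl group sits on C4, and C6, C1 and C7 each carry a hydrogen.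

In both reactions, C7-C5 forms, joining the pyrone to the alkyne carbon that carries the group, and C6-C9 forms, joining it to the alkyne carbon that carries the hydrogen. The changed group therefore sits directly on an atom that gains a bond. No bond breaks as drawn. With the pyrone drawn in alternating bonds, C7-C1 drops to a single bond, C4-C6 drops to a single bond and C1-C4 rises to a double bond. C5-C9 drops from a triple to a double bond.

Each product is a bridged bicycle. A new six-membered carbon ring runs through C7, C5, C9, C6, C4 and C1, and the ring oxygen and carbonyl carbon now form a bridge between C6 and C7.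

Both levels use one set of geometries, optimised at B3LYP-D3(BJ)/def2-SVP; a barrier means, for both members, the height above the separated molecules; every barrier below is an electronic energy in the gas phase; gaps of 1.0 kcal/mol or less are left uncalled.

The barriers at B3LYP-D3(BJ)/def2-SVP are 17.1 kcal/mol for the tert-butyl member and 15.9 kcal/mol for the 4-nitrophenyl member; between the two lies a gap of 1.2 kcal/mol, the 4-nitrophenyl member being the lower.

At ωB97M-V/def2-TZVP, the tert-butyl member has a barrier of 22.2 kcal/mol and the 4-nitrophenyl member one of 22.8 kcal/mol: 0.6 kcal/mol apart, and so too close to call.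

Set against B3LYP-D3(BJ)/def2-SVP, ωB97M-V/def2-TZVP moves the tert-butyl member's barrier by +5.1 kcal/mol and the 4-nitrophenyl member's by +6.9 kcal/mol: the gap (the 4-nitrophenyl member's barrier less the tert-butyl member's) goes from -1.2 kcal/mol to +0.6 kcal/mol and so moves by 1.8 kcal/mol.

Over 533 counted pairs, made of 315 reactions of this class, barriers move by 4.6 kcal/mol in the median, gaps by 0.6 kcal/mol, each taken without its sign; in eight of ten pairs the gap moves by 1.4 kcal/mol at most; among the 344 pairs with a called gap at B3LYP-D3(BJ)/def2-SVP the order is the same at ωB97M-V/def2-TZVP for 251, the other way round for 14 and too close to call for 79; this pair is one of those counted.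

If a further pair of this class is in question, the gap at ωB97M-V/def2-TZVP is usually found within 1.4 kcal/mol of the gap at B3LYP-D3(BJ)/def2-SVP; against a gap's 0.6 kcal/mol, a barrier's own median move is 4.6 kcal/mol: twice as much or more; the 1.4 kcal/mol comes from the spread of the gaps' moves and says nothing of the error of either level.

Worked on this pair: a move of 1.8 kcal/mol, beyond the allowance of 1.4 kcal/mol; the order of the two is called at B3LYP-D3(BJ)/def2-SVP and too close to call at ωB97M-V/def2-TZVP.

How often such an estimate holds was counted on some computed cases of the class; for further cases it may hold less often.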